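`C[CH:3]=[C:1]=O.FC(F)(F)[CH:5]=[O:2]`

Two bonds have to be made and two double bonds have to give way: C3-C5 forms, C1-O2 forms, C3-C1 drops to a single bond and C5-O2 drops to a single bond. No atom is gained or lost in the change, and the two reactants join into one molecule. Neither reactant contains a ring. One reactant is methylketene, `C[CH:3]=[C:1]=O`. Its two cumulated double bonds run from C3 through C1 to an oxygen atom that carries no label. C1 is the central carbon: it bears that oxygen and C3, and it has no hydrogen. C3 is the terminal carbon: it bears one hydrogen and the methyl group. The other reactant is trifluoroacetaldehyde, `FC(F)(F)[CH:5]=[O:2]`. Its carbonyl group consists of C5 and O2. C5 bears one hydrogen and the trifluoromethyl group, and O2 is bonded to C5 alone. The product is `C[C@H:3]1[C:1](=O)[O:2][C@H:5]1C(F)(F)F`, a cyclic ester. Its ring has four members, three carbon atoms and one oxygen atom. Going round the ring, the atoms run C1, O2, C5, C3, and back to C1. The unlabelled oxygen stays on C1 as a carbonyl oxygen outside the ring, which makes C1 the carbonyl carbon of the ester and O2 its ring oxygen. The methyl group stays on C3, the ring carbon next to C1, and C3 keeps its hydrogen. The trifluoromethyl group stays on C5, the ring carbon next to O2, and C5 keeps its hydrogen. The two groups thus stand on neighbouring ring carbons. Both C3 and C5 are stereocentres in the product as drawn. For this reaction's class there is a card, counted over 31 reactions that we computed ourselves; as drawn, each is a [2+2] cycloaddition of a ketene with a carbonyl compound to a beta-lactone, and each has a path that joins its two ends; all of them pair a monosubstituted ketene with an aliphatic aldehyde, and have 9 to 12 non-hydrogen atoms in all. Energies are electronic energies at ωB97M-V/def2-TZVP//B3LYP-D3(BJ)/def2-SVP in the gas phase; a barrier counts from the separated molecules. The card's barriers have a median of 17.9 kcal/mol; eight of ten lie between 11.7 kcal/mol and 23.1 kcal/mol. As an estimate for a member left out, the median of the others has a mean absolute error of 3.3 kcal/mol; for 48% of the members it lies within two kcal/mol. The card's estimate for this reaction, made without it, comes to 17.9 kcal/mol. The barrier from the calculation itself is 17.7 kcal/mol. This barrier lies inside the span in which eight of ten of the card's barriers lie. At 0.2 kcal/mol too high, the estimate's miss is smaller than the card's mean error of 3.3 kcal/mol. At the saddle point, C3-C5 measures 2.10 Å to 2.45 Å in eight of ten of the card's reactions, 2.33 Å by the card's estimate and 1.99 Å in the calculation; C1-O2 measures 1.68 Å to 2.10 Å in eight of ten of the card's reactions, 1.81 Å by the card's estimate and 2.17 Å in the calculation. The saddle point is early, judged by how far the bond changes have come.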